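`CO/[CH:1]=[CH:5]\[CH:4]=[CH2:7].N#C[C:2]#[C:8]C#N>>CO[C@H:1]1[CH:5]=[CH:4][CH2:7][C:2](C#N)=[C:8]1C#N`

`N#C/[CH:1]=[CH:5]\[CH:4]=[CH2:7].N#C[C:2]#[C:8]C#N>>N#C[C@@H:1]1[CH:5]=[CH:4][CH2:7][C:2](C#N)=[C:8]1C#N`

Each of the two reactions drawn here, read from left to right, is a Diels-Alder reaction with an alkyne as the dienophile.

The methoxy member and the cyano member share their alkyne, whose carbons C2 and C8 each carry a cyano group. They also share the diene carbons C1, C5, C4 and C7, drawn with double bonds at C1-C5 and C4-C7 and with a methylene end at C7. In both reactions two bonds form, C7-C2 and C1-C8, and no bond breaks outright. C1-C5 drops to a single bond. C7-C4 drops to a single bond. C4-C5 rises to a double bond. C2-C8 passes from a triple bond to a double bond. The one group that differs stands on C1: a methoxy group, bonded through its oxygen, in the methoxy member, and a cyano group, bonded through its carbon, in the cyano member. C1 is an end of the diene and the atom at which C1-C8 forms, so the varied group sits directly on a reacting atom. Each product is a six-membered carbon ring of C1, C5, C4, C7, C2 and C8, with double bonds at C4-C5 and C2-C8, a methylene at C7, a cyano group on each of C2 and C8, and the varied group on C1, a stereocentre that bears one hydrogen.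

Electronic energy and the level B3LYP-D3(BJ)/def2-SVP apply to every barrier here; a gap is called only where it is larger than 1.0 kcal/mol; the zero of both barriers is the separated molecules; the energies in both media rest on the geometries optimised in the gas phase.

The barriers in the gas phase are 9.2 kcal/mol for the methoxy member and 17.6 kcal/mol for the cyano member; the gap is 8.4 kcal/mol, and the lower barrier is the methoxy member's.

The methoxy member comes to a barrier of 6.9 kcal/mol in a conductor-like polarizable continuum model of acetonitrile, the cyano member to one of 16.0 kcal/mol; the methoxy member's is the lower by 9.1 kcal/mol.

The change from the gas phase to the conductor-like model of acetonitrile moves the methoxy member's barrier by -2.3 kcal/mol and the cyano member's by -1.6 kcal/mol; the cyano member's barrier less the methoxy member's makes a gap of +8.4 kcal/mol before the change and of +9.1 kcal/mol after, a move of 0.7 kcal/mol.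

Among 61 counted pairs that 81 reactions of the class form, by size, the median move is 1.3 kcal/mol for a barrier and 0.5 kcal/mol for a gap, and eight gaps of ten move by 0.9 kcal/mol or less; counted over the 39 pairs whose gap is called in the gas phase: the same order in the conductor-like model of acetonitrile in 37, the other order in none, too close to call in 2; this pair is among those counted.

If a further pair of this class is in question, the estimate of the gap in the conductor-like model of acetonitrile is the gap in the gas phase, to within 0.9 kcal/mol in eight cases of ten; a barrier by itself moves by 1.3 kcal/mol in the median, at least twice as far as a gap (0.5 kcal/mol); the 0.9 kcal/mol comes from the spread of the gaps' moves and says nothing of the error of the continuum model.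

With 0.7 kcal/mol, the move of this pair's gap lies within the allowance of 0.9 kcal/mol; the pair's order holds: the methoxy member has the lower barrier in the gas phase and in the conductor-like model of acetonitrile.

How often such an estimate holds was counted on some computed cases of the class; for further cases it may hold less often.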